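Start with the neighbours of the amide nitrogen. In case A, `c12[C@H:3](c3ccccc3)[N:7]([CH2:5]Cc2cccc1C)[C:1](=[O:6])[CH2:4][NH:2]C[C@@H](C)O`, N7 sits in a six-membered ring fused to a methyl-bearing benzene ring, and C1 carries an amine arm through the methylene C4. In case B, `O(c1ccc(cc1)C#Cc1cc[c:11]([C:10]([N:8]2[CH2:9][C@@H]3[C@H]([CH2:12]2)CC[C@@H]3O)=[O:13])cc1)C`, N8 sits in a five-membered ring fused to a hydroxy-bearing cyclopentane, and C10 carries a benzene ring through C11, with an alkyne leading out to a methoxyphenyl group.

Each shows a turn around the carbon-nitrogen bond of a tertiary amide. Each has a carbonyl carbon bonded to a ring nitrogen, with a ring carbon on that nitrogen to either side of the axis. They differ in what fills those places: C3 bears a phenyl group and is bonded to the fused benzene ring, while C5 is a methylene, whereas C9 and C12 are both methylenes of one ring. C1 also holds a methylene, where C10 holds an aromatic carbon.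

A neural network potential named OrbMol v2 yielded the structures and energies. At the outset C3 of case A stands on the side of O6, and at the finish C5 does. At the top C1-N7 of case A comes to 1.44 Å; it is 1.36 Å at the outset and 1.38 Å at the finish. H2 is the hydrogen on the amine nitrogen of the arm. The contact H2···N7 of case A goes from 3.3 Å at the outset to 2.2 Å at the top and to 2.6 Å at the finish. C1-C4 of case A turns as well on the way.

The potential stands in for ωB97M-V in def2-TZVPD. Now turn to case B. At the outset C12 of case B stands on the side of O13, and at the finish C9 does. C10-N8 of case B is 1.36 Å at the outset, 1.44 Å at the top and 1.36 Å at the finish. The group joined through C11-C10 of case B turns as well.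

One way over the top was computed in each molecule, and more may exist. Now the energies.

The measure is gas-phase electronic energy, from the first minimum. The calculation yields a 16.6 kcal/mol barrier for case A and a saddle point 11.1 kcal/mol above the start for case B. Each barrier comes from one starting conformer only. The second minimum of case A sits 3.2 kcal/mol above the first, and end minus start of case B comes to 0.2 kcal/mol, and the two count as level.

The barrier of case A is 5.5 kcal/mol higher than that of case B. Keep the drawings in view here: the hydroxypropyl arm, the fused rings and the alkyne tail all belong to the comparison. These molecules differ in more than the groups beside the axis.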